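Let us write the step on the board and look at what sits around the reacting atoms: `[CH2:6]=[CH:5][O-:8].c1coc([C:9]([CH:10]=[CH2:1])=[O:3])c1>>c1coc(/[C:9](=[CH:10]/[CH2:1][CH2:6][CH:5]=[O:8])[O-:3])c1`. On the left, C6 is the methylene end of `[CH2:6]=[CH:5][O-:8]`, and its neighbour C5 carries O8, the atom with the formal negative charge. In `[CH2:1]=[CH:10][C:9](=[O:3])c1ccco1`, C1 is the methylene end of a vinyl group. C10 links that end to C9, and C9 bears the carbonyl oxygen O3 and the furan ring. On the right, C6-C1 forms and the formal negative charge stands on O3. C10-C9 rises to a double bond, and C5-O8 rises to a double bond. C6-C5 drops to a single bond, C1-C10 drops to a single bond, and C9-O3 drops to a single bond.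

As drawn, from left to right, this step is a Michael addition of an enolate or phenolate through carbon.

What height should we pencil in? The forecaster reasoned that an aldehyde enolate would be a reactive anion of high energy. It expected the conjugated carbonyl to activate the alkene. It thought the furan ring would temper that slightly. The forecaster judged that two primary termini would meet low resistance at the transition state. It expected the medium to solvate the anionic charge in both the reactant and the transition state. The forecaster concluded that the addition should be fast.

And the energy of the whole step? The forecaster reasoned that a sigma bond replaces a pi bond, and that the charge moves to a more delocalised aryl ketone enolate. It expected both effects to favour the product. It judged the partial loss of conjugation between the furan ring and the carbonyl to be a smaller counterweight.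

Now we fix our convention: barriers are counted from the separated molecules; unless something else is named they are given in electronic energy, in a conductor-like polarizable continuum model of dimethyl sulfoxide, at ωB97M-V/def2-TZVP//B3LYP-D3(BJ)/ma-def2-SVP (with p functions on hydrogen); the geometries were optimised in that medium too. On that convention the calculation arrives at a 4.9 kcal/mol barrier in electronic energy above the separated molecules at ωB97M-V/def2-TZVP//B3LYP-D3(BJ)/ma-def2-SVP (with p functions on hydrogen) in a conductor-like polarizable continuum model of dimethyl sulfoxide. The blind forecast of 9.0 kcal/mol for the barrier in electronic energy above the separated molecules at ωB97M-V/def2-TZVP//B3LYP-D3(BJ)/ma-def2-SVP (with p functions on hydrogen) in a conductor-like polarizable continuum model of dimethyl sulfoxide lies 4.1 kcal/mol over the calculated value.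

Let us walk through the kinds of energy for this same saddle point. With zero-point energy in the count, we have a 5.9 kcal/mol barrier in electronic energy with zero-point energy above the separated molecules at ωB97M-V/def2-TZVP//B3LYP-D3(BJ)/ma-def2-SVP (with p functions on hydrogen) in a conductor-like polarizable continuum model of dimethyl sulfoxide. The enthalpy of activation is the enthalpy of the saddle point minus that of the starting molecules, with zero-point and thermal energy included. Here the enthalpy gives a 5.6 kcal/mol barrier in enthalpy above the separated molecules at ωB97M-V/def2-TZVP//B3LYP-D3(BJ)/ma-def2-SVP (with p functions on hydrogen) in a conductor-like polarizable continuum model of dimethyl sulfoxide. Free energy is the next kind on the board, and it shows a 16.5 kcal/mol barrier in free energy (harmonic, 1 atm) above the separated molecules at ωB97M-V/def2-TZVP//B3LYP-D3(BJ)/ma-def2-SVP (with p functions on hydrogen) in a conductor-like polarizable continuum model of dimethyl sulfoxide. Going from electronic energy to free energy (harmonic, 1 atm) at B3LYP-D3(BJ)/ma-def2-SVP (with p functions on hydrogen) in a conductor-like polarizable continuum model of dimethyl sulfoxide raises the barrier, counted from the separated molecules, by 11.6 kcal/mol. Treating the low modes after Grimme gives a 17.7 kcal/mol barrier in free energy (low modes after Grimme, 1 atm) above the separated molecules at ωB97M-V/def2-TZVP//B3LYP-D3(BJ)/ma-def2-SVP (with p functions on hydrogen) in a conductor-like polarizable continuum model of dimethyl sulfoxide. A change of standard state brings us to a 14.6 kcal/mol barrier in free energy (harmonic, 1 M) above the separated molecules at ωB97M-V/def2-TZVP//B3LYP-D3(BJ)/ma-def2-SVP (with p functions on hydrogen) in a conductor-like polarizable continuum model of dimethyl sulfoxide. The Grimme treatment in that standard state gives a 15.8 kcal/mol barrier in free energy (low modes after Grimme, 1 M) above the separated molecules at ωB97M-V/def2-TZVP//B3LYP-D3(BJ)/ma-def2-SVP (with p functions on hydrogen) in a conductor-like polarizable continuum model of dimethyl sulfoxide.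

So far our zero has been the separated molecules. The two partners also form a complex, the minimum at the reactant end of the path, and we can count from there. That zero gives a 7.1 kcal/mol barrier in electronic energy above the complex of the two partners at ωB97M-V/def2-TZVP//B3LYP-D3(BJ)/ma-def2-SVP (with p functions on hydrogen) in a conductor-like polarizable continuum model of dimethyl sulfoxide. The same complex, in free energy, gives a 10.3 kcal/mol barrier in free energy (harmonic, 1 atm) above the complex of the two partners at ωB97M-V/def2-TZVP//B3LYP-D3(BJ)/ma-def2-SVP (with p functions on hydrogen) in a conductor-like polarizable continuum model of dimethyl sulfoxide. Counted from the complex of the two partners the barrier in electronic energy at B3LYP-D3(BJ)/ma-def2-SVP (with p functions on hydrogen) in a conductor-like polarizable continuum model of dimethyl sulfoxide is 1.5 kcal/mol higher than counted from the separated molecules. Keep basis-set superposition in mind: with a double-zeta basis, partners that sit close use each other's basis functions, so the complex and the saddle point both come out a few kcal/mol too low relative to the separated molecules.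

Where does the step lead? The step shows a -21.1 kcal/mol reaction energy in electronic energy between the minima at the two ends of the path at ωB97M-V/def2-TZVP//B3LYP-D3(BJ)/ma-def2-SVP (with p functions on hydrogen) in a conductor-like polarizable continuum model of dimethyl sulfoxide. It also shows a -18.8 kcal/mol reaction energy in electronic energy between the minima at the two ends of the path at B3LYP-D3(BJ)/ma-def2-SVP (with p functions on hydrogen) in a conductor-like polarizable continuum model of dimethyl sulfoxide. The step has a -24.3 kcal/mol reaction energy in electronic energy between the separate, relaxed molecules of the two sides at ωB97M-V/def2-TZVP//B3LYP-D3(BJ)/ma-def2-SVP (with p functions on hydrogen) in a conductor-like polarizable continuum model of dimethyl sulfoxide. The blind forecast of -17.0 kcal/mol for the reaction energy in electronic energy between the separate, relaxed molecules of the two sides at ωB97M-V/def2-TZVP//B3LYP-D3(BJ)/ma-def2-SVP (with p functions on hydrogen) in a conductor-like polarizable continuum model of dimethyl sulfoxide lies 7.3 kcal/mol over the calculated value.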